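The first reaction is `C/[CH:8]=[CH:6]/O.C[C:1](C)=[NH:10]>>C[C:1]1(C)[NH:10][C@@H:8](C)[C@@H:6]1O`, and the second reaction is `C[NH:2]C.N/[N:3]=[N:11]\O>>C[N:2](C)[N:3](N)[NH:11]O`. Each line reads from left to right, with two molecules on the left of the arrow and one molecule on the right. The numbers on the atoms mark the atoms whose bonds change, and each number stays with its atom from one side to the other.

The first reaction begins with two small molecules. One is `C/[CH:8]=[CH:6]/O`, a chain of three carbons: a methyl group on C8, a double bond between C8 and C6, and a hydroxyl group on C6. C8 and C6 also carry one hydrogen each. The other is `C[C:1](C)=[NH:10]`, in which C1 bears two methyl groups and is doubly bonded to N10, and N10 carries one hydrogen. Each molecule brings one double bond: one between two carbons, the other between a carbon and a nitrogen.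

Two new bonds join the molecules. C1-C6 forms, tying the carbon with the two methyl groups to the carbon with the hydroxyl group. N10-C8 forms, tying the nitrogen to the carbon with the single methyl group. C6-C8 drops to a single bond, and C1-N10 drops to a single bond. No bond breaks here, and every hydrogen stays on the atom that carried it at the start.

The product is `C[C:1]1(C)[NH:10][C@@H:8](C)[C@@H:6]1O`, a four-membered ring of three carbons and one nitrogen. Going round it one meets C1, N10, C8 and C6, and C6 is bonded back to C1. The two methyl groups remain on C1, the third methyl group remains on C8, the hydroxyl group remains on C6, and N10 keeps its hydrogen. Both double bonds of the start are gone, C1 now has four neighbours that are none of them hydrogen, and C6 and C8 are stereocentres in the drawing. In the calculation the saddle point of the step has C1, C6, C8 and N10 in a ring of four atoms.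

Each barrier is counted from the separated molecules; all stand at ωB97M-V/def2-TZVP on geometries from B3LYP-D3(BJ)/def2-SVP in the gas phase. A frequency calculation at B3LYP-D3(BJ)/def2-SVP gives the zero-point and thermal terms; the temperature is 298.15 K.

The barrier of the first reaction, kind by kind, in kcal/mol: 72.0 (electronic energy), 72.0 (with zero-point energy), 71.2 (enthalpy), 85.0 (free energy, harmonic, 1 atm), 83.3 (free energy, low modes after Grimme, 1 M).

The second reaction begins with two small molecules of its own. One is `C[NH:2]C`, in which N2 carries two methyl groups and the hydrogen H2. The other is `N/[N:3]=[N:11]\O`, a molecule with three nitrogens, one oxygen and no carbon at all. In it a double bond joins N3 to N11, N3 also bears an amino group, and N11 bears a hydroxyl group. The only carbons of the second reaction are those of the two methyl groups on N2.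

Two new bonds form and one bond breaks. N2-N3 forms, joining the two molecules nitrogen to nitrogen. N2-H2 breaks, and H2-N11 forms: the hydrogen H2 passes from N2 to N11. N11-N3 drops to a single bond. The saddle point in the calculation has N2, H2, N11 and N3 in a ring of four atoms, one of the four being the hydrogen H2.

The product is `C[N:2](C)[N:3](N)[NH:11]O`, an open chain with no ring in it. N2 ends with three neighbours, the two methyl groups and N3, and carries no hydrogen. N3 ends bonded to three nitrogens: N2, N11 and the nitrogen of the amino group. N11 ends with three neighbours too: N3, the oxygen of the hydroxyl group and the former H2. The double bond of the start is gone, and N3 is bonded to both N2 and N11.

From electronic energy to free energy, the second reaction's barrier in kcal/mol reads 69.4 (electronic energy), 66.6 (zero-point energy added), 66.4 (enthalpy), 77.8 (free energy, harmonic, 1 atm), 76.2 (free energy, low modes after Grimme, 1 M).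

Now the two drawings beside each other. In both, two uncharged molecules go in and one uncharged molecule comes out. In both, two new bonds form, and in both the reacting atoms make a ring of four atoms at the saddle point. Each has one hydroxyl group on the left and keeps it on the right. The first reaction spends two double bonds and the second reaction spends one. In the first reaction the ring stays in the product, and in the second reaction the product is open. The first reaction brings eight heavy atoms and three methyl groups, the second reaction seven heavy atoms and two methyl groups. The new bonds of the first reaction join carbon to carbon and nitrogen to carbon; those of the second reaction join nitrogen to nitrogen and nitrogen to hydrogen.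

Moving the standard state from 1 atm to 1 M lowers both free-energy barriers by 1.9 kcal/mol at 298.15 K (RT ln 24.46): in each reaction two molecules become one saddle point. The low modes' treatment after Grimme moves the first reaction's barrier by +0.2 and the second's by +0.3 kcal/mol in the last step, apart from the standard state.

Back to the hydrogens on the drawings. In the first reaction each hydrogen sits on the same atom on both sides of the arrow. In the second reaction the same goes for all of them save H2, which starts on N2 and ends on N11.

Read side by side, one or more of the bonds that form or break in the second reaction end at a hydrogen atom, in the first reaction none does; both start from two molecules and end as one; the two are paired because their electronic barriers lie within 5.0 kcal/mol, their heavy atoms within three, they share no molecule and are not of one class.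

In electronic energy the first reaction's barrier is the higher by 2.6 kcal/mol, in free energy (low modes after Grimme, 1 M) by 7.1 kcal/mol: the gap has grown by 4.5 kcal/mol. Zero-point energy gives +2.8, the step to enthalpy -0.6, the step to free energy +2.4 and the last step -0.1 kcal/mol to the first reaction's barrier less the second's: in sum +4.5 kcal/mol, from +2.6 kcal/mol in electronic energy to +7.1 kcal/mol in free energy (low modes after Grimme, 1 M); a plus raises the first reaction's barrier against the second's. No other step moves the gap as far as zero-point energy does; that step leads in 57 of every 100 pairs of this kind (a hydrogen at the changing bonds in one reaction alone; both from two molecules to one) drawn as this one is, computed alike, in which one step leads at all; zero-point energy and the step to enthalpy pull against each other. With zero-point energy the second reaction's barrier changes by -2.8 and the first reaction's by 0.0 kcal/mol: the lower step, by 2.8 kcal/mol, is the second reaction's.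

The bond N2-H2, which breaks in the second reaction, sits on the nitrogen that carries the two methyl groups. The first reaction has thirteen modes above 2,500 cm-1 in the two separate molecules and thirteen at the saddle point; the second has ten and nine; in both the first count equals the number of bonds to hydrogen atoms; in the second reaction one bond to hydrogen breaks, N2-H2, and one such mode is missing at the saddle point; in the first reaction none breaks and none is missing.

Taking the stretches of bonds to hydrogen apart from everything else, the first reaction's zero-point step has +0.1 from the modes above 2,500 cm-1 and -0.1 kcal/mol from all other modes together, the second's -5.7 and +2.9 kcal/mol: the part of the modes above 2,500 cm-1 is the lower in the second reaction, by 5.8 kcal/mol.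

Back with the two drawings, in this pair, as in 67 of 100 of its kind, the lower zero-point step is that of the reaction with a hydrogen among the atoms whose bonds form or break; here every pair of the kind is counted, whichever step leads, and only the two zero-point steps are compared. Stretches of bonds to hydrogen make up the modes above 2,500 cm-1; the second reaction's saddle point has one such stretch fewer than the two separate molecules, that of the bond to hydrogen that breaks, and that stretch's zero-point energy comes off the barrier; all other modes together take back 3.0 kcal/mol of the 5.8 kcal/mol that the modes above 2,500 cm-1 put between the two zero-point steps.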